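Which bonds have to be made, and which broken, to get across `COC(=O)[CH:2]=[N+:4]=[N-:7].COC[C:9](C)=[S:3]>>COC[C@:9]1(C)[N:7]=[N:4][C@@H:2](C(=O)OC)[S:3]1`?

The step drawn here, read from left to right, is a 1,3-dipolar cycloaddition of a diazo compound to a thiocarbonyl group.

The two new bonds are C2-S3 and N7-C9, and each joins one reactant to the other. No drawn connection between atoms is lost: C2-N4 drops to a single bond, and S3-C9 drops to a single bond. Now look at each molecule. One reactant is methyl diazoacetate. Its C2 carries one hydrogen and a methyl ester group, and a chain of three atoms runs from C2 through N4 to N7, with a positive formal charge on N4 and a negative one on N7. The other reactant is a thioketone: C9 is double-bonded to S3 and carries a methyl group and a methoxymethyl group. On the right stands one neutral molecule, a five-membered ring that runs S3, C2, N4, N7, C9 and back to S3. The two formal charges are gone, and N4 and N7 are ring neighbours joined by a double bond. C2 carries its hydrogen, its ester group, N4 and S3. C9 carries its methyl group, its methoxymethyl group, N7 and S3. Both C2 and C9 are stereocentres, and the product is drawn with one defined configuration at each.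

The energies are electronic, in the gas phase; each reaction energy is taken between the separate, relaxed molecules of the two sides; the two levels differ in how the energy is computed, not in the structures: the geometries are those of B3LYP-D3(BJ)/def2-SVP.

This step's reaction energy is -16.3 kcal/mol at B3LYP/def2-SVP and -24.4 kcal/mol at B3LYP-D3(BJ)/def2-SVP: the reaction energy shifts by -8.1 kcal/mol.

Among the 71 steps counted for this class, the median shift is -8.1 kcal/mol, with eight of ten between -9.5 kcal/mol and -6.2 kcal/mol; this step is among those counted and lies inside that span.

For a further step of this class, the class's rule gives that step's reaction energy at B3LYP-D3(BJ)/def2-SVP as the one at B3LYP/def2-SVP less 8.1 kcal/mol, with a margin of 1.9 kcal/mol, that span's farthest reach from its median; the margin tells how well the one level can stand in for the other in this class, not how accurate either is.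

On this step -16.3 kcal/mol less 8.1 kcal/mol gives -24.4 kcal/mol, which is the value computed at B3LYP-D3(BJ)/def2-SVP to the tenth.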